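The ring at the saddle point of the step `C=[CH:9][N:7](C)C[C:3](N)=[O:2]>>C=[CH:9][O:2][C@:3]1(N)C[N:7]1C` consists of the four reacting atoms N7, C3, O2 and C9. The steps of one class all share one pattern of changing bonds between the same elements; in this step a carbon-nitrogen bond forms, a carbon-oxygen bond forms, a carbon-nitrogen bond breaks and a carbon-oxygen double bond becomes a single bond; the members are steps that start from one molecule, taken from two public data sets and computed anew. In the steps of one class the same bonds change and the same ones share an atom; the members have at most 9 non-hydrogen atoms. The reactant is an open-chain molecule, a tertiary amine joined to a primary amide. N7 bears three carbon substituents: a methyl group, a vinyl group attached through C9, and a methylene group that links N7 to C3. C3 is the carbonyl carbon of the amide; besides the methylene group it carries an amino group and the doubly bonded O2. C9 is the inner carbon of the vinyl group and bears one hydrogen and the terminal methylene end. N7-C9 breaks, and C9-O2 forms, which attaches the vinyl group to oxygen. N7-C3 forms between the amine nitrogen and the amide carbon, and C3-O2 drops to a single bond. The product is an aziridine, with a new three-membered ring of N7, C3 and the methylene carbon. O2 is now an ether oxygen between C3 and the vinyl group. C3 is a stereocentre as drawn, bearing the ring nitrogen, the ring methylene group, the amino group and the vinyloxy group. One level throughout, B3LYP-D3(BJ)/def2-SVP, gas phase, geometries and harmonic frequencies included; in this class one molecule passes through the saddle point; each barrier is taken from the minimum at the reactant end of the path. A barrier with zero-point energy is the electronic barrier plus the change in the energy that vibrations retain at absolute zero. In electronic energy the barrier is 94.8 kcal/mol, with zero-point energy 92.5 kcal/mol: this step's correction comes to -2.3 kcal/mol. Counted over 104 of the class's steps, the correction has a median of -1.8 kcal/mol; the middle four fifths reach from -3.2 kcal/mol to -0.8 kcal/mol; the step told here lies inside that range. With only the electronic barrier of a further step in hand: take off 1.8 kcal/mol, keep 1.4 kcal/mol as margin; at least four of five counted steps lay inside. Applied here the rule yields 93.0 kcal/mol, the calculation 92.5 kcal/mol; that leaves 0.5 kcal/mol, which is inside the margin.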